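`C=[C:8]=[C:1](C)[N:5]=[C:4](C)[CH3:7]`

Two methyl groups, one of them C7, sit on the imine carbon C4, and another methyl group sits on C1, which is also bonded to N5 and forms one end of an allene unit running through C8 to a terminal methylene carbon: `C=[C:8]=[C:1](C)[N:5]=[C:4](C)[CH3:7]>>C=[C:8]([C:1](C)=[N+:5]=[C-:4]C)[CH3:7]`. The class of this step gathers steps that start from one molecule, drawn from a public data set and recomputed at one level, in each of which, as here, a carbon-carbon bond forms, a carbon-carbon bond breaks, a carbon-nitrogen single bond becomes a double bond and a carbon-carbon double bond becomes a single bond. For the class it counts which bonds change and which of them share an atom, nothing else in the molecule; no member has more than 9 non-hydrogen atoms. The reactant `C=[C:8]=[C:1](C)[N:5]=[C:4](C)[CH3:7]` is an open chain of seven carbons and one nitrogen, with no ring and no formal charge. N5 joins C1 by a single bond and C4 by a double bond. C8, the central allene carbon, carries no hydrogen, and C4 and C8 stand three bonds apart along the chain through N5 and C1. C7 has C4 as its one carbon neighbour. In this step C7-C4 breaks and C7-C8 forms, which places the methyl group C7 on C8. In the same step, C1-C8 drops to a single bond and C1-N5 rises to a double bond. The product `C=[C:8]([CH3:7])[C:1](C)=[N+:5]=[C-:4]C` is new in three places: C8 now bears the methyl group C7 beside C1 and the methylene carbon, N5 carries a formal positive charge between double bonds to C1 and C4, and C4, left with one methyl group, carries a formal negative charge. In this class one molecule passes through the saddle point; its barriers here are measured from the minimum at the reactant end of the path, at B3LYP-D3(BJ)/def2-SVP, gas phase, on that level's own geometries and harmonic frequencies. The zero-point energy is the vibrational energy left at absolute zero; the saddle point's share less the starting point's is added to the electronic barrier. This step has an electronic barrier of 74.9 kcal/mol; with zero-point energy it stands at 72.6 kcal/mol: a correction of -2.3 kcal/mol. Four in five of 36 counted steps of the class show a correction from -3.6 kcal/mol to -1.4 kcal/mol, median -2.8 kcal/mol; this step's correction lies inside that range. With 2.8 kcal/mol taken off, the electronic barrier met the barrier with zero-point energy within 1.4 kcal/mol in at least four of five counted steps; the same serves for a further step of the class. 74.9 kcal/mol less 2.8 kcal/mol leaves 72.1 kcal/mol; computed: 72.6 kcal/mol; the gap, 0.5 kcal/mol, lies inside the margin.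

How often such an estimate holds was counted on some computed cases of the class; for further cases it may hold less often.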